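Start with what is drawn. In the ketene `C[C:8](C)=[C:7]=O` the carbon C8 carries two methyl groups and is double-bonded to C7, which in turn is double-bonded to oxygen. In the cyclic enol ether `[CH:2]1=[CH:6]OCC1` the double bond C2-C6 lies inside a five-membered ring. C6 is bonded directly to the ring oxygen, while C2 has a methylene group as its neighbour. The product `C[C:8]1(C)[C:7](=O)[C@@H:2]2CCO[C@@H:6]21` holds a new four-membered ring fused to the old five-membered one. To get there, C8-C6 forms and C7-C2 forms. C8-C7 drops to a single bond, and C2-C6 drops to a single bond. The carbonyl group at C7 is still there in the product, now as a ring ketone. The carbon with the two methyl groups ends up next to the carbon that bears the ring oxygen.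

For somebody planning this cycloaddition, one question comes up at once: how high is the barrier? A second question comes right behind it: how does that figure depend on the method chosen for the energy, when the geometries stay the same?

A convention comes before any figure: unless something else is named, an energy here is an electronic energy at ωB97M-V/def2-TZVP on geometries from B3LYP-D3(BJ)/def2-SVP in the gas phase, and a barrier is counted from the separated molecules. On that footing the saddle point of this ring closure stands at a barrier of 13.3 kcal/mol in electronic energy above the separated molecules at ωB97M-V/def2-TZVP//B3LYP-D3(BJ)/def2-SVP in the gas phase.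

What do the other methods make of the very same structures? Side by side, the barrier in electronic energy above the separated molecules in the gas phase, always with the saddle point and the minima on both sides as optimised at B3LYP-D3(BJ)/def2-SVP, comes to 8.5 kcal/mol at B3LYP-D3(BJ)/def2-SVP, 7.5 kcal/mol at B3LYP-D3(BJ)/6-31G(d), 10.0 kcal/mol at M06-2X/6-31G(d), 8.6 kcal/mol at PBE0-D3(BJ)/def2-TZVP and 13.3 kcal/mol at ωB97M-V/def2-TZVP.

Each of three methods can also be set against the one that supplied the geometries. With the other small basis, going from B3LYP-D3(BJ)/def2-SVP to B3LYP-D3(BJ)/6-31G(d)//B3LYP-D3(BJ)/def2-SVP, in electronic energy in the gas phase, moves the barrier, counted from the separated molecules, by 1.0 kcal/mol, which counts as about the same. With a change of functional, going from B3LYP-D3(BJ)/def2-SVP to M06-2X/6-31G(d)//B3LYP-D3(BJ)/def2-SVP, in electronic energy in the gas phase, raises the barrier, counted from the separated molecules, by 1.5 kcal/mol. For the third of these methods, going from B3LYP-D3(BJ)/def2-SVP to PBE0-D3(BJ)/def2-TZVP//B3LYP-D3(BJ)/def2-SVP, in electronic energy in the gas phase, moves the barrier, counted from the separated molecules, by 0.1 kcal/mol, which counts as about the same.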